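The acetoxy member: `CC(=O)Oc1cccc[c:4]1[O:3]/[C:5](C)=[N:9]/C>>CC(=O)Oc1cccc[c:4]1[N:9](C)[C:5](C)=[O:3]`. The propanoyl member: `CCC(=O)c1cccc[c:4]1[O:3]/[C:5](C)=[N:9]/C>>CCC(=O)c1cccc[c:4]1[N:9](C)[C:5](C)=[O:3]`.

Taken from left to right as drawn, the one reaction is a Chapman rearrangement and so is the other.

The acetoxy member and the propanoyl member share a benzene ring with two neighbouring substituted carbons, and the labelled atoms C4, O3, C5 and N9 have the same roles in both. On the left-hand side of each reaction, the ring carbon C4 carries O3, and O3 is joined to C5. C5 bears a methyl group and is double-bonded to N9, which bears a methyl group of its own. On the right-hand side, C4-N9 is a new bond and C4-O3 is lost; O3-C5 rises to a double bond, and C5-N9 drops to a single bond. O3 is then a carbonyl oxygen on C5, and N9 carries the ring, its methyl group and an acetyl group built from C5. The one group that differs stands on the ring carbon next to C4. In the acetoxy member it is an acetoxy group, joined to the ring through its ester oxygen. In the propanoyl member it is a propanoyl group, joined to the ring through its carbonyl carbon. On both sides of each reaction that ring carbon is one bond from C4; it is two bonds from O3 on the left-hand side and two bonds from N9 on the right-hand side.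

The four numbers rest on the structures optimised in the gas phase; only the medium changes; the reaction energies stay electronic and at B3LYP-D3(BJ)/def2-SVP; lower means more negative or less positive, and a lower member is named only where the two differ by more than 1.0 kcal/mol; one definition serves both members: right-hand side less left-hand side, taken between the reactant and the product, each at its lowest located minimum. In the gas phase the reaction energy of the acetoxy member is -23.6 kcal/mol and that of the propanoyl member -19.5 kcal/mol; the difference comes to 4.1 kcal/mol, and the lower value belongs to the acetoxy member. The acetoxy member's reaction energy in a conductor-like polarizable continuum model of toluene amounts to -23.3 kcal/mol, the propanoyl member's to -20.2 kcal/mol; the two differ by 3.1 kcal/mol, with the acetoxy member the lower. Run the propanoyl member's reaction forwards and the acetoxy member's backwards, on paper: the energy of that exchange is the propanoyl member's reaction energy less the acetoxy member's. On going from the gas phase to the conductor-like model of toluene the reaction energy of the acetoxy member shifts by +0.3 kcal/mol, the one of the propanoyl member by -0.7 kcal/mol; the difference between the two changes by 1.0 kcal/mol, from +4.1 kcal/mol to +3.1 kcal/mol. Within the class (178 counted pairs from 132 reactions), by size, reaction energies shift by 0.7 kcal/mol in the median and differences change by 0.2 kcal/mol; eight in ten differences change by no more than 0.5 kcal/mol; for the 67 pairs that can be ranked in the gas phase, the ranking in the conductor-like model of toluene is the same in 53, reversed in none and too close to call in 14; that count includes this pair. For one more pair from the class, the difference in the gas phase is kept as the estimate in the conductor-like model of toluene, with 0.5 kcal/mol either way covering eight cases out of ten; in 53 of the 67 ranked pairs the lower member stays the same; single reaction energies are shifted at least twice as much, 0.7 kcal/mol against 0.2 kcal/mol in the median; whether the continuum model is right in itself, these counts do not say. In this pair the difference changes by 1.0 kcal/mol, outside the rule's 0.5 kcal/mol; the acetoxy member stays the lower member, in the gas phase and in the conductor-like model of toluene.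

How often such an estimate holds was counted on some computed cases of the class; for further cases it may hold less often.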